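The vinyl member is drawn as `C=C[N:2]=[N+:7]=[N-:3].C1CC[C:9](=[CH2:1])C1>>C=C[N:2]1[N:7]=[N:3][CH2:1][C:9]12CCCC2`, and the methyl member as `C[N:2]=[N+:7]=[N-:3].C1CC[C:9](=[CH2:1])C1>>C[N:2]1[N:7]=[N:3][CH2:1][C:9]12CCCC2`.

Read from left to right, both reactions drawn here are of one class: each is a 1,3-dipolar cycloaddition of an azide to an alkene.

In both reactions the alkene is the same molecule, `[CH2:1]=[C:9]1CCCC1`: a ring of five carbons in which the ring atom C9 carries an exocyclic double bond to the methylene carbon C1. Both azides are chains of three nitrogens: N2 bears the substituent, N7 stands in the middle with the formal positive charge, and N3 is the terminal atom with the formal negative charge. Two bonds form, N2-C9 and N3-C1, joining the ends of the azide chain to the two alkene carbons. No bond breaks as drawn; C9-C1 drops to a single bond, and N2-N7 drops to a single bond. The one group that is changed stands on N2, an atom that gains a bond: the vinyl member has a vinyl group there and the methyl member a methyl group. Each product holds a ring of five atoms, N2, N7, N3, C1 and C9, with a double bond between N7 and N3. C9 belongs to this ring and to the carbocycle, which makes each product a spiro compound.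

Which barrier is the lower is said only for gaps over 1.0 kcal/mol; the level B3LYP-D3(BJ)/def2-SVP and the gas phase apply to every barrier here; no structure is optimised anew for the other kind of energy: geometries and harmonic frequencies are those of B3LYP-D3(BJ)/def2-SVP; both members' barriers are counted from the separated molecules; the free energies are for 298.15 K, each molecule taken as an ideal gas at 1 atm; at the saddle point the two molecules move as one: of two molecules' translation and rotation only one molecule's is left, and the free energy counts that loss where the electronic energy does not.

The vinyl member's barrier stands at 13.6 kcal/mol and the methyl member's at 15.0 kcal/mol in electronic energy; the vinyl member's is the lower by 1.4 kcal/mol.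

In free energy one finds a barrier of 26.5 kcal/mol for the vinyl member and of 28.1 kcal/mol for the methyl member, a gap of 1.6 kcal/mol with the vinyl member as the lower.

The barriers move by +12.9 kcal/mol for the vinyl member and by +13.1 kcal/mol for the methyl member between electronic energy and free energy: the gap (the methyl member's barrier less the vinyl member's) goes from +1.4 kcal/mol to +1.6 kcal/mol and so moves by 0.2 kcal/mol.

Taking the counted pairs of the class together, 837 pairs of 758 reactions, the sizes of the moves have these medians: 13.8 kcal/mol for a barrier, 0.5 kcal/mol for a gap; for eight of ten gaps the move is 1.0 kcal/mol or less; of the 487 pairs with a called gap in electronic energy the order is the same in free energy for 389, the other way round for none and too close to call for 98; the class's count takes in this pair too.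

Turning to a further pair of the class, take the gap in electronic energy as the estimate of the gap in free energy, usually to within 1.0 kcal/mol; against a gap's 0.5 kcal/mol, a barrier's own median move is 13.8 kcal/mol: twice as much or more; what is counted is what the change of the kind of energy does to a pair's gap, not the error of the harmonic treatment.

The gap of this pair moves by 0.2 kcal/mol, which lies within the 1.0 kcal/mol that covers eight cases of ten; the order of the two holds, with the vinyl member the lower in electronic energy as in free energy.

How often such an estimate holds was counted on some computed cases of the class; for further cases it may hold less often.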